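`[CH:6]#[N+:3][CH2-:1].CS(=O)(=O)/[N:9]=[CH:4]/C>>CS(=O)(=O)[N:9]1[CH2:1][N:3]=[CH:6][C@H:4]1C`

`C[C:6]#[N+:3][CH2-:1].CS(=O)(=O)/[N:9]=[CH:4]/C>>CS(=O)(=O)[N:9]1[CH2:1][N:3]=[C:6](C)[C@H:4]1C`

The two reactions shown share their class: either one, taken from left to right as drawn, is a 1,3-dipolar cycloaddition of a nitrile ylide to an imine.

In the hydrogen member and in the methyl member alike, the imine on the left-hand side carries a methanesulfonyl group on N9 and a methyl group on C4, and the nitrile ylide has a methylene end, C1, joined to N3, which is joined by a triple bond to C6. The right-hand side of each reaction is a single molecule with a five-membered ring. The ring runs from N9 through C1, N3, C6 and C4 back to N9. Two bonds are new on the right-hand side: C6-C4 and C1-N9. C4-N9, drawn double in the imine, drops to a single bond. The triple bond of the ylide stands as a double bond in the ring. No connection between two atoms is gone. The one group that is changed stands on C6: a hydrogen atom in the hydrogen member, a methyl group in the methyl member. It stands directly on an atom whose bonds change. On the left-hand side, C6 is the end carbon of the triple bond of the ylide; on the right-hand side, C6 is the ring carbon that holds the new bond C6-C4 and the double bond to N3.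

Two reaction energies within 1.0 kcal/mol of each other are too close to call; otherwise the more negative one is named as the lower; structures are not part of the comparison: reactants and products are the gas-phase ones in both media; only the medium changes; the reaction energies stay electronic and at B3LYP-D3(BJ)/def2-SVP; a reaction energy is, for both members, the difference between the separate, relaxed molecules of the two sides, left-hand side subtracted from right-hand side. The hydrogen member's reaction energy in the gas phase amounts to -64.6 kcal/mol, the methyl member's to -66.7 kcal/mol, so that the methyl member lies 2.1 kcal/mol lower. For the reaction energy in a conductor-like polarizable continuum model of acetonitrile the calculation returns -61.6 kcal/mol for the hydrogen member and -64.2 kcal/mol for the methyl member; the difference comes to 2.6 kcal/mol, and the lower value belongs to the methyl member. On paper, the methyl member's reaction forwards and the hydrogen member's backwards add up to an exchange, whose energy is the methyl member's reaction energy less the hydrogen member's. Between the gas phase and the conductor-like model of acetonitrile the shifts in reaction energy are +3.0 kcal/mol for the hydrogen member, +2.5 kcal/mol for the methyl member; with its sign, the difference is -2.1 kcal/mol before and -2.6 kcal/mol after the change, 0.5 kcal/mol apart. In this class, where 41 pairs of 41 reactions are counted, signs aside, the median is 1.6 kcal/mol for a reaction energy's shift and 0.4 kcal/mol for a difference's change, and 0.8 kcal/mol bounds the change in eight pairs out of ten; for the 35 pairs that can be ranked in the gas phase, the ranking in the conductor-like model of acetonitrile is the same in 35, reversed in none and too close to call in none; this pair is one of the pairs counted for the class. On a further pair from this class, take the difference as it stands in the gas phase and use that value in the conductor-like model of acetonitrile: eight pairs out of ten stay within 0.8 kcal/mol; the lower member stays the lower in 35 of 35 pairs that can be ranked; one reaction energy alone shifts by 1.6 kcal/mol in the median, at least double the 0.4 kcal/mol of a difference; what is measured is the change of medium, not the error of the continuum model. Carried over unchanged, this pair's difference would be off by 0.5 kcal/mol, within the 0.8 kcal/mol allowed; in the gas phase as in the conductor-like model of acetonitrile, the lower reaction energy belongs to the methyl member.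

How often such an estimate holds was counted on some computed cases of the class; for further cases it may hold less often.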